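Notes for later: one saddle point, many barriers. In `O=[C:1]=[C:3](F)F`, two fluorines sit on C3, and C1 next to it carries the oxygen. In `[CH:6]#[C:7]C(C)C`, C7 bears the isopropyl group and C6 a single hydrogen. The step as drawn: `O=[C:1]=[C:3](F)F.CC(C)[C:7]#[CH:6]>>CC(C)[C:7]1=[CH:6][C:3](F)(F)[C:1]1=O`. The step drawn here, read from left to right, is a [2+2] cycloaddition of a ketene with an alkyne to a cyclobutenone. C3-C6 and C1-C7 are the new bonds. C3-C1 drops to a single bond, and C7-C6 goes from triple to double as drawn. C3 keeps both fluorines and C7 keeps the isopropyl group. The product holds a four-membered ring.

How high is the saddle point between these two ends? And once one number stands, what happens to it when the kind of energy changes, or the level?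

Any number needs its convention spelled out. Unless something else is named, an energy here is an electronic energy at ωB97M-V/def2-TZVP on geometries from B3LYP-D3(BJ)/def2-SVP in the gas phase and a barrier is counted from the separated molecules. On that footing the calculation finds a barrier of 6.7 kcal/mol above the separated molecules, in electronic energy at ωB97M-V/def2-TZVP//B3LYP-D3(BJ)/def2-SVP in the gas phase.

Now the ladder of energy kinds, starting from that bare value. Zero-point energy is the next rung, and the step shows a barrier of 7.1 kcal/mol above the separated molecules, in electronic energy with zero-point energy at ωB97M-V/def2-TZVP//B3LYP-D3(BJ)/def2-SVP in the gas phase. As a check on the geometry's own level, going from electronic energy to electronic energy with zero-point energy at B3LYP-D3(BJ)/def2-SVP in the gas phase moves the barrier, counted from the separated molecules, by 0.4 kcal/mol: the two values count as about the same. Enthalpy is the rung after that, where the calculation has a barrier of 6.7 kcal/mol above the separated molecules, in enthalpy at ωB97M-V/def2-TZVP//B3LYP-D3(BJ)/def2-SVP in the gas phase. The same check again: going from electronic energy to enthalpy at B3LYP-D3(BJ)/def2-SVP in the gas phase moves the barrier, counted from the separated molecules, by 0.0 kcal/mol: the two values count as about the same.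

The next rung is the quantity that enters a rate constant: what it costs, at a given temperature, to bring the reactants to the saddle point, heat and disorder both counted. Here the step carries a barrier of 18.8 kcal/mol above the separated molecules, in free energy (harmonic, 1 atm) at ωB97M-V/def2-TZVP//B3LYP-D3(BJ)/def2-SVP in the gas phase. Back on the geometry's own level, going from electronic energy to free energy (harmonic, 1 atm) at B3LYP-D3(BJ)/def2-SVP in the gas phase raises the barrier, counted from the separated molecules, by 12.1 kcal/mol. The treatment of the low modes is the next thing to vary, and it gives a barrier of 19.7 kcal/mol above the separated molecules, in free energy (low modes after Grimme, 1 atm) at ωB97M-V/def2-TZVP//B3LYP-D3(BJ)/def2-SVP in the gas phase. The companion figure: going from electronic energy to free energy (low modes after Grimme, 1 atm) at B3LYP-D3(BJ)/def2-SVP in the gas phase raises the barrier, counted from the separated molecules, by 13.0 kcal/mol.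

Last on this ladder comes the standard state. With harmonic modes the calculation arrives at a barrier of 16.9 kcal/mol above the separated molecules, in free energy (harmonic, 1 M) at ωB97M-V/def2-TZVP//B3LYP-D3(BJ)/def2-SVP in the gas phase. Its companion: going from electronic energy to free energy (harmonic, 1 M) at B3LYP-D3(BJ)/def2-SVP in the gas phase raises the barrier, counted from the separated molecules, by 10.2 kcal/mol. With the low modes treated after Grimme, the step has a barrier of 17.8 kcal/mol above the separated molecules, in free energy (low modes after Grimme, 1 M) at ωB97M-V/def2-TZVP//B3LYP-D3(BJ)/def2-SVP in the gas phase. And once more on the geometry's own level, going from electronic energy to free energy (low modes after Grimme, 1 M) at B3LYP-D3(BJ)/def2-SVP in the gas phase raises the barrier, counted from the separated molecules, by 11.1 kcal/mol.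

Next question: what do other levels make of the same structures? Side by side, keeping the structures of the saddle point and of the minima on both sides as B3LYP-D3(BJ)/def2-SVP gave them, the barrier in electronic energy above the separated molecules in the gas phase is 2.4 kcal/mol at B3LYP-D3(BJ)/def2-SVP, 4.6 kcal/mol at B3LYP-D3(BJ)/def2-TZVP, 6.5 kcal/mol at M06-2X/def2-TZVP, 6.2 kcal/mol at ωB97X-D/6-311+G(d,p) and 6.7 kcal/mol at ωB97M-V/def2-TZVP. Taking each against the level that made the geometries, going from B3LYP-D3(BJ)/def2-SVP to B3LYP-D3(BJ)/def2-TZVP//B3LYP-D3(BJ)/def2-SVP, in electronic energy in the gas phase, raises the barrier, counted from the separated molecules, by 2.2 kcal/mol. For the second comparison, going from B3LYP-D3(BJ)/def2-SVP to M06-2X/def2-TZVP//B3LYP-D3(BJ)/def2-SVP, in electronic energy in the gas phase, raises the barrier, counted from the separated molecules, by 4.1 kcal/mol. For the third, going from B3LYP-D3(BJ)/def2-SVP to ωB97X-D/6-311+G(d,p)//B3LYP-D3(BJ)/def2-SVP, in electronic energy in the gas phase, raises the barrier, counted from the separated molecules, by 3.8 kcal/mol.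

Where does the step lead? The step shows a -69.3 kcal/mol reaction energy between the minima at the two ends of the path, in electronic energy at B3LYP-D3(BJ)/def2-SVP in the gas phase. It also has a -71.0 kcal/mol reaction energy between the minima at the two ends of the path, in electronic energy at ωB97M-V/def2-TZVP//B3LYP-D3(BJ)/def2-SVP in the gas phase.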